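Notes to self, structures first: `FC(F)/[C:5]([CH:9]=[CH2:6])=[CH:2]/[CH:1]=[CH:8]\[CH3:7]>>FC(F)[C:5](=[CH:9]/[CH3:6])/[CH:2]=[CH:1]\[CH:8]=[CH2:7]`. C7 is a methyl carbon on C8, and H7 is one of its hydrogens. C6 is a methylene end on C9. Next to C9 stands C5, which carries the difluoromethyl group and is bonded to C2. So the reacting atoms sit at the two ends of one chain: C7, C8, C1, C2, C5, C9, C6.

The H7-C7 bond breaks and the H7-C6 bond forms. C7-C8, C1-C2 and C5-C9 each rise to a double bond. C8-C1, C2-C5 and C9-C6 each drop to a single bond. C6 ends up as a methyl carbon and C7 as a methylene end.

The step drawn here, read from left to right, is a [1,7]-sigmatropic hydrogen shift.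

The forecaster judged the difluoromethyl group on C5 to be a spectator. The forecaster pictured a concerted passage through a helical transition state. The forecaster expected a barrier typical of an unactivated hydrogen shift. The forecaster reasoned that both sides were conjugated trienes of close intrinsic stability. It thought that the reactant paid a cost for its inward methyl group and, mistakenly, that the product was rid of it; the product's new methyl, C6, is cis to C2 and so points inward too. On the forecaster's premise, the step should therefore run downhill.

The level is ωB97M-V/def2-TZVP//B3LYP-D3(BJ)/def2-SVP in the gas phase and the energies are given in electronic energy, unless something else is named; a barrier is counted from the reactant at its lowest located minimum.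

The calculation finds a 27.7 kcal/mol barrier in electronic energy above the reactant at its lowest located minimum at ωB97M-V/def2-TZVP//B3LYP-D3(BJ)/def2-SVP in the gas phase. On the height of this saddle point: the blind forecast of 25.0 kcal/mol for the barrier in electronic energy above the reactant at its lowest located minimum at ωB97M-V/def2-TZVP//B3LYP-D3(BJ)/def2-SVP in the gas phase was 2.7 kcal/mol too low.

Next on the ladder stands a 25.2 kcal/mol barrier in electronic energy with zero-point energy above the reactant at its lowest located minimum at ωB97M-V/def2-TZVP//B3LYP-D3(BJ)/def2-SVP in the gas phase. Enthalpy comes with a 24.2 kcal/mol barrier in enthalpy above the reactant at its lowest located minimum at ωB97M-V/def2-TZVP//B3LYP-D3(BJ)/def2-SVP in the gas phase. For free energy the ladder has a 26.2 kcal/mol barrier in free energy (harmonic, 1 atm) above the reactant at its lowest located minimum at ωB97M-V/def2-TZVP//B3LYP-D3(BJ)/def2-SVP in the gas phase. Grimme's treatment of the low modes gives a 26.3 kcal/mol barrier in free energy (low modes after Grimme, 1 atm) above the reactant at its lowest located minimum at ωB97M-V/def2-TZVP//B3LYP-D3(BJ)/def2-SVP in the gas phase.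

The standard state fixes the reference concentration of each species: for a dissolved species a molar concentration, where a gas takes a reference pressure. In that standard state the harmonic treatment gives a 26.2 kcal/mol barrier in free energy (harmonic, 1 M) above the reactant at its lowest located minimum at ωB97M-V/def2-TZVP//B3LYP-D3(BJ)/def2-SVP in the gas phase. The low-mode treatment there gives a 26.3 kcal/mol barrier in free energy (low modes after Grimme, 1 M) above the reactant at its lowest located minimum at ωB97M-V/def2-TZVP//B3LYP-D3(BJ)/def2-SVP in the gas phase.

Where does the count start? All these barriers start from the reactant at its lowest located minimum. The path itself starts from a minimum of its own, and that start carries a 24.2 kcal/mol barrier in electronic energy above the minimum at the reactant end of the path at ωB97M-V/def2-TZVP//B3LYP-D3(BJ)/def2-SVP in the gas phase.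

Now where the step leads. The step has a reaction energy of -0.1 kcal/mol in electronic energy between the minima at the two ends of the path at ωB97M-V/def2-TZVP//B3LYP-D3(BJ)/def2-SVP in the gas phase. The same path shows a reaction energy of -0.4 kcal/mol in electronic energy between the minima at the two ends of the path at B3LYP-D3(BJ)/def2-SVP in the gas phase. The two sides have a reaction energy of -0.9 kcal/mol in electronic energy between the separate, relaxed molecules of the two sides at ωB97M-V/def2-TZVP//B3LYP-D3(BJ)/def2-SVP in the gas phase. The blind forecast of -3.0 kcal/mol for the reaction energy in electronic energy between the separate, relaxed molecules of the two sides at ωB97M-V/def2-TZVP//B3LYP-D3(BJ)/def2-SVP in the gas phase was 2.1 kcal/mol too low.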